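The bonds that have to be made and changed carry the labels of the reaction as drawn, `Br[C:4]#[N+:9][O-:1].C=CCOC(=O)[CH:3]=[CH2:8]>>C=CCOC(=O)[C@@H:3]1[C:4](Br)=[N:9][O:1][CH2:8]1`. The step drawn here, read from left to right, is a 1,3-dipolar cycloaddition of a nitrile oxide to an alkene. Two bonds form, C4-C3 and O1-C8. In the nitrile oxide, C4 carries a bromine atom and is triply bonded to N9; N9 bears a formal positive charge and is joined to O1, which bears a formal negative charge. The alkene is the allyl ester of acrylic acid: C3 carries one hydrogen and the ester carbonyl carbon, C8 is a methylene end, and the allyl group, with a carbon-carbon double bond of its own, stands on the single-bonded oxygen of the ester. C3-C8 drops to a single bond. C4-N9, triple in the nitrile oxide, is drawn double in the product, and neither N9 nor O1 bears a formal charge there. The product is a five-membered ring of C3, C4, N9, O1 and C8 in that sequence, and C3 is a stereocentre in it, drawn as one configuration. Every barrier here is an electronic energy at B3LYP-D3(BJ)/def2-SVP; the structures are the gas-phase ones throughout, and a solvent model is laid on them in single-point calculations; each barrier stands above the separated molecules. This step's barrier stands at 3.8 kcal/mol in the gas phase and at 4.7 kcal/mol in a conductor-like polarizable continuum model of toluene; the shift with the change of medium is +0.9 kcal/mol. Among the steps counted for the class, 1,540 in all, eight of ten shifts lie from +0.5 kcal/mol to +1.5 kcal/mol, around a median of +0.9 kcal/mol; this step, itself counted, lies within that span. For a further step that belongs to this class, the barrier in the gas phase plus 0.9 kcal/mol serves as the estimate of the one in the conductor-like model of toluene; that estimate has a margin of 0.6 kcal/mol (so far does the span reach from its median); the margin tells how well the one medium's barrier can stand in for the other's, nothing on the continuum model's accuracy; at 0.6 kcal/mol the margin is over half of the median's 0.9 kcal/mol: the rule says which way the barrier shifts rather than how far. For the step at hand, 3.8 kcal/mol plus 0.9 kcal/mol gives 4.7 kcal/mol, the very value computed in the conductor-like model of toluene, to the tenth; without the 0.9 kcal/mol of the rule the gap is 0.9 kcal/mol.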